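Which bonds have to be made and which broken between the labelled atoms of `N#CC[N:7]=[N+:5]=[N-:9].CC[C:3](C)=[CH2:4]>>CC[C@@:3]1(C)[N:7](CC#N)[N:5]=[N:9][CH2:4]1`?

The step drawn here, read from left to right, is a 1,3-dipolar cycloaddition of an azide to an alkene. Two bonds form, N7-C3 and N9-C4. No bond breaks outright. N7-N5 drops to a single bond, and C3-C4 drops to a single bond. N5-N9 is drawn as a double bond on both sides of the arrow.

Which molecule brings the nitrogens, and what sits on them? The azide is a chain of three nitrogens, N7, N5 and N9. N7 carries the one substituent, a cyanomethyl group: a methylene carbon joined to a cyano group. N5 is the central nitrogen and bears the formal positive charge. N9 is the terminal nitrogen, bears the formal negative charge and has no substituent.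

What does the other molecule bring? The alkene has one carbon-carbon double bond, C3-C4. C3 carries a methyl group and an ethyl group and has no hydrogen. C4 is a terminal methylene end with two hydrogens.

Which nitrogen meets which carbon? The labels pair the substituted nitrogen N7 with the substituted carbon C3, and the terminal nitrogen N9 with the methylene end C4.

What is new in the product? A five-membered ring closes, made of three nitrogens in a row and two carbons. C3 is now a stereocentre bearing N7, C4, the methyl group and the ethyl group, drawn in one configuration. N7 has three single bonds, one of them to the cyanomethyl group. C4 is a ring methylene bonded to N9, and the formal charges are gone.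

Barriers from the separated molecules, in electronic energy, in the gas phase, on geometries optimised at B3LYP-D3(BJ)/def2-SVP. The barrier of this step: 11.9 kcal/mol at B3LYP-D3(BJ)/def2-SVP; 15.8 kcal/mol at B3LYP-D3(BJ)/def2-TZVP; the move, +3.9 kcal/mol. The 443 steps of its class computed alike show +4.2 kcal/mol in the median for that change, eight of ten between +3.4 kcal/mol and +5.3 kcal/mol: this step lies inside that span. What to allow for on a next step of this class computed alike: 1.1 kcal/mol around the barrier at B3LYP-D3(BJ)/def2-SVP with the class's median added, as in eight of ten or more of these steps. Tried on this step: 16.1 kcal/mol expected, 15.8 kcal/mol found at B3LYP-D3(BJ)/def2-TZVP: off by 0.3 kcal/mol, inside the allowance.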